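In the reaction `C/[N+:6]([O-:4])=[CH:5]/C#N.CN(C)[C:1]#[N:2]>>CN(C)[C:1]1=[N:2][C@@H:5](C#N)[N:6](C)[O:4]1`, the nitrone carries a cyano group and a hydrogen on C5, and a methyl group and O4 on N6, while the nitrile carries a dimethylamino group on C1. As drawn, from left to right, this step is a 1,3-dipolar cycloaddition of a nitrone to a nitrile. The nitrone is neutral overall, with a formal positive charge on N6 and a formal negative charge on O4. N6 is joined to C5 by a double bond and to O4 by a single bond, and these three atoms make a chain with C5 and O4 at its ends. In the nitrile, C1 is joined to N2 by a triple bond and to the dimethylamino nitrogen by a single bond. C1 and N2 are the two ends of the triple bond, and N2 bears no other group. Two bonds form, each joining an end of the chain to an end of the triple bond. C5-N2 links the nitrone carbon to the nitrile nitrogen, and O4-C1 links the nitrone oxygen to the nitrile carbon. C5-N6 drops to a single bond. N2-C1, drawn as a triple bond in the nitrile, is drawn as a double bond in the product. The product `CN(C)[C:1]1=[N:2][C@@H:5](C#N)[N:6](C)[O:4]1` has a new ring of five atoms and no formal charges. In that ring, C1 bears the dimethylamino group, C5 is a stereocentre with its hydrogen and cyano group, and N6 bears its methyl group. Electronic energies in the gas phase, barriers from the separated molecules; both levels on geometries from B3LYP-D3(BJ)/def2-SVP. 14.9 kcal/mol at M06-2X/def2-TZVP, 13.4 kcal/mol at ωB97M-V/def2-TZVP: this step's barrier moves by -1.5 kcal/mol between the two. Over 36 steps of the class, computed alike, that change has a median of -1.3 kcal/mol; its middle eight tenths run from -1.6 kcal/mol to -0.9 kcal/mol: this step lies inside that span. What to allow for on a next step of this class computed alike: 0.4 kcal/mol around the barrier at M06-2X/def2-TZVP with the class's median added, as in eight of ten or more of these steps. On this step itself 14.9 kcal/mol with the median added gives 13.6 kcal/mol, 0.2 kcal/mol from the 13.4 kcal/mol at ωB97M-V/def2-TZVP: within that allowance; without the median added the miss is 1.5 kcal/mol; this step is itself among the 36 steps counted.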